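A: Start with the drawing, `C[C:3](=[CH2:9])/[CH:8]=[C:4](\N)O`. C4 carries the amino group and the hydroxy group. C3 carries a methyl group. C9 is a methylene end, and C8 with its one hydrogen links C3 to C4.

B: And the product?

A: `C[C:3]1=[CH:8][C:4](N)(O)[CH2:9]1`, a ring of four carbons made of C3, C8, C4 and C9. C4-C9 forms. C4-C8 drops to a single bond, C3-C9 drops to a single bond, and C3-C8 rises to a double bond. In the ring C4 is a saturated carbon that still holds both heteroatom groups.

B: What would someone say who had only these drawings?

A: The forecaster reasoned that the two ends of the chain swing toward each other while the pi electrons shift within one cyclic arrangement. It expected no intermediate and no second hump on the way.

B: And the place of the saddle point?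

A: The forecaster argued that the lone pairs of the amino and hydroxy groups on C4 stabilise the open chain through conjugation, and it thought that the closed ring gives this up. It expected the closure to cost energy. The forecaster concluded that the transition state should therefore lie toward the product side.

B: The height?

A: The forecaster assumed that the unsubstituted closure is already costly. It expected the stabilised open chain to put the barrier somewhat above that of the parent.

B: Then walk the path. Conventions, please.

A: For the energies, unless something else is named, an energy here is an electronic energy at B3LYP-D3(BJ)/def2-SVP in the gas phase, and a barrier is counted from the minimum at the reactant end of the path. For the bonding, the bond orders are of Wiberg's kind, in the IAO basis and the charges are IAO charges.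

B: Where do the two chain ends stand at the start of the stretch?

A: The calculation gives this for the gap between the ends: at 3% of the stretch of the path in which the bonds change the electronic energy at B3LYP-D3(BJ)/def2-SVP in the gas phase is 31.0 kcal/mol above the minimum at the reactant end of the path, with C4-C9 at 2.55 Å (bond order 0.12).

B: Now look at the same pair of atoms at the top.

A: There, at 44% of that stretch the energy is 45.4 kcal/mol, with C4-C9 at 2.21 Å (bond order 0.48).

B: Is that point the saddle?

A: Yes, the transition state comes at 44% of the stretch of the path in which the bonds change. On its position, the blind forecast that the transition state would be late does not hold: judged by how far the bond changes have come, the transition state is central.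

B: Any second feature on the way to the ring?

A: On the shape of the path, the forecast that the path would run in one stage holds: the path has a single stage.

B: What is the climb as a whole?

A: The calculation gives a 45.4 kcal/mol barrier in electronic energy above the minimum at the reactant end of the path at B3LYP-D3(BJ)/def2-SVP in the gas phase. On the same geometries it also gives a 45.5 kcal/mol barrier in electronic energy above the minimum at the reactant end of the path at ωB97M-V/def2-TZVP//B3LYP-D3(BJ)/def2-SVP in the gas phase.

B: And the estimate of the height?

A: On that count, the blind forecast of 43.0 kcal/mol for the barrier in electronic energy above the minimum at the reactant end of the path at B3LYP-D3(BJ)/def2-SVP in the gas phase came out 2.4 kcal/mol too low.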